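`C[C:9]#[N+:2][S-:7].C[C:6](C)=[CH:1]C=O>>C[C:9]1=[N:2][S:7][C:6](C)(C)[C@H:1]1C=O`

`C[C:9]#[N+:2][S-:7].C[C:6](C)=[CH:1]c1ncco1>>C[C:9]1=[N:2][S:7][C:6](C)(C)[C@@H:1]1c1ncco1`

Each of the two reactions drawn here, read from left to right, is a 1,3-dipolar cycloaddition of a nitrile sulfide to an alkene.

The single change between the two structures is the group on C1: the formyl member carries a formyl group there, the oxazol-2-yl member an oxazole ring, attached through the ring carbon that stands between its nitrogen and its oxygen. One partner in both is the nitrile sulfide, a chain of a methyl group, C9, N2 and S7, with C9-N2 drawn triple, a formal plus on N2 and a formal minus on S7. The other partner is a trisubstituted alkene: C1-C6 is its double bond, C6 bears two methyl groups, and C1 bears one hydrogen and the changed group. In both members, C9-C1 forms and S7-C6 forms. No bond breaks as drawn. C1-C6 drops to a single bond, and C9-N2 is drawn double in the product. The changed group sits directly on C1, one of the reacting atoms. Each product is a five-membered ring with one sulfur, one nitrogen and three carbons. In that ring, C9 keeps its methyl group, C6 its two methyl groups, and C1 is a stereocentre holding its hydrogen and the intact formyl or oxazol-2-yl group.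

Each structure is optimised at B3LYP-D3(BJ)/def2-SVP, and the harmonic frequencies are computed on it at the same level; gaps of 1.0 kcal/mol or less are left uncalled; the level B3LYP-D3(BJ)/def2-SVP and the gas phase apply to every barrier here; either member's barrier starts from the separated molecules; zero-point-corrected means that the zero-point energy of the harmonic vibrations is added to the electronic energy.

In electronic energy, the formyl member has a barrier of 2.8 kcal/mol and the oxazol-2-yl member one of 6.2 kcal/mol; the gap is 3.4 kcal/mol, and the lower barrier is the formyl member's.

In the zero-point-corrected energy one finds a barrier of 4.0 kcal/mol for the formyl member and of 7.3 kcal/mol for the oxazol-2-yl member: the two lie 3.3 kcal/mol apart, and the formyl member has the lower barrier.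

Going from electronic energy to the zero-point-corrected energy, the barrier of the formyl member moves by +1.2 kcal/mol, that of the oxazol-2-yl member by +1.1 kcal/mol; the gap between the two, counted as the oxazol-2-yl member's barrier less the formyl member's, changes from +3.4 kcal/mol to +3.3 kcal/mol, by 0.1 kcal/mol.

Over 522 counted pairs, made of 364 reactions of this class, 1.1 kcal/mol is the median size of a barrier's move and 0.1 kcal/mol that of a gap's; eight of ten gaps move by 0.3 kcal/mol or less; counted over the 284 pairs whose gap is called in electronic energy: the same order in the zero-point-corrected energy in 270, the other order in none, too close to call in 14; this pair is one of those counted.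

Where a further pair of the class comes in, the gap in electronic energy carries over to the zero-point-corrected energy as it is, within 0.3 kcal/mol in eight cases of ten; against a gap's 0.1 kcal/mol, a barrier's own median move is 1.1 kcal/mol: twice as much or more; the 0.3 kcal/mol comes from the spread of the gaps' moves and says nothing of the error of the harmonic treatment.

This pair's gap moves by 0.1 kcal/mol, within the allowance of 0.3 kcal/mol; the order of the two holds, with the formyl member the lower in electronic energy as in the zero-point-corrected energy.

How often such an estimate holds was counted on some computed cases of the class; for further cases it may hold less often.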